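Student: How high is the barrier for turning `C=C(C=O)C/C(C)=N\O` into `C=C1CC1(C)N(O)C=O`, and what does the transition state look like?

Tutor: Let me begin with a forecaster who saw only the drawings. The forecaster pictured a tight cyclic array in which all the bond changes would happen at once, with no charged intermediate. The forecaster reasoned that the bond to be given up joins an alkene carbon to a carbonyl carbon and should be strong. It reasoned that the oxime nitrogen would be a weak nucleophile toward the aldehyde carbon, and that the oxime would have to reorganise to accept the new bond. The forecaster argued that the new carbon-carbon bond would close a small ring bearing an exocyclic double bond, which should cost energy. The forecaster concluded that the barrier should be high. It reasoned further that the product should sit above the reactant in energy, so the transition state should be late. The forecaster therefore expected the breaking bond to be stretched substantially and the new bond to nitrogen to be rather short.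

Now read the drawings yourself in the labelled form, `C=[C:8](C/[C:6](C)=[N:4]\O)[CH:9]=O>>C=[C:8]1C[C:6]1(C)[N:4](O)[CH:9]=O`. In the reactant the formyl carbon C9 sits on the alkene carbon C8, and C6 is the oxime carbon, doubly bonded to N4. In the product C9 sits on N4, and C6 and C8 are neighbours in a three-membered ring. So C8-C9 breaks, C9-N4 forms, C6-C8 forms, and C6-N4 drops to a single bond. The four reacting atoms C6, N4, C9 and C8 make up a ring of four at the saddle point.

Bond orders (Wiberg, IAO basis) and IAO charges are ours, at B3LYP-D3(BJ)/def2-SVP on the geometries of the RGD1 data set. The saddle point and the energies are that set's own: electronic energies at B3LYP-D3/TZVP in the gas phase, each side as the set optimised it. The set assigned the saddle point to this reaction with a trained classifier, and it reports no path followed from it at a DFT level.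

The first question is the geometry of that four-membered ring. The calculation gives lengths of 1.82 Å for C6-C8 and 1.69 Å for C9-N4 and 1.92 Å for C8-C9 at the transition state. The bond orders describe the same picture: the calculation finds a C8-C9 bond order of 0.47, a C9-N4 bond order of 0.62 and a C6-C8 bond order of 0.40. The former double bond of the oxime shows a C6-N4 bond order of 1.14. On how far the changes have come: the three forming and breaking bonds have made 51% of their change in bond order on average. For the formyl carbon and its two partners, at the transition state, C8-C9 and C9-N4 are about equally far along. The calculation also gives a synchronicity of 0.94 at the transition state.

Next comes your question about the height. The calculation gives an 85.1 kcal/mol barrier above the reactant. For the balance between the two sides it gives a reaction energy of 26.4 kcal/mol. The way back has a reverse barrier above the product that comes to 58.6 kcal/mol.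

What remains is to go through the forecast item by item. On the barrier: the blind forecast of 49.0 kcal/mol for the barrier lies 36.1 kcal/mol under the calculated value. On the new bond to nitrogen: the blind forecast of 1.80 Å for C9-N4 at the transition state is 0.11 Å longer than the calculated value and counts as a hit. On the breaking bond: the forecast of 2.10 Å for C8-C9 is 0.18 Å longer than the calculated value. On the position of the saddle point: the blind forecast that the transition state would be late does not hold: this is a central transition state.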